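`C/[N:2]=[N+:4](\C)[N-:6]C(=O)C(F)(F)F.CC(=O)O[CH:1]=[CH2:3]`

N2-C3 and N6-C1 are the two bonds that have to be made in `C/[N:2]=[N+:4](\C)[N-:6]C(=O)C(F)(F)F.CC(=O)O[CH:1]=[CH2:3]>>CC(=O)O[C@H:1]1[N:6](C(=O)C(F)(F)F)[N:4](C)[N:2](C)[CH2:3]1`.

As drawn, from left to right, this step is a 1,3-dipolar cycloaddition of an azimine to an alkene.

What is the dipole? The azimine `C/[N:2]=[N+:4](\C)[N-:6]C(=O)C(F)(F)F` is an open chain of three nitrogens, N2, N4 and N6. N2 carries a methyl group and is drawn with a double bond to N4. N4, the middle atom of the chain, carries the second methyl group and a formal positive charge. N6 is joined to N4 by a single bond, carries a formal negative charge and bears a trifluoroacetyl group through the carbonyl carbon.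

What is its partner? The alkene `CC(=O)O[CH:1]=[CH2:3]` has a double bond between C1 and C3. C3 is a methylene end. C1 bears one hydrogen and the oxygen of an acetoxy group.

What stands on the product side? The single molecule `CC(=O)O[C@H:1]1[N:6](C(=O)C(F)(F)F)[N:4](C)[N:2](C)[CH2:3]1` contains a ring of five atoms, in the order C1, N6, N4, N2, C3, and carries no formal charges.

Which bonds are new, and which are gone? N2-C3 forms between the methyl-bearing end of the nitrogen chain and the methylene end of the alkene. N6-C1 forms between the acylated nitrogen and the acetoxy-bearing carbon. No bond breaks outright: N2-N4 drops to a single bond, and C3-C1 drops to a single bond.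

What does C1 carry in the product? Its four partners are a hydrogen, the acetoxy oxygen, N6 and C3, and it is drawn as a stereocentre.

All energies are electronic energies in the gas phase; the geometries come from B3LYP-D3(BJ)/def2-SVP and stay the same at both levels; a reaction energy is the difference between the separate, relaxed molecules of the two sides.

This step's reaction energy reads -48.9 kcal/mol at M06-2X/def2-TZVP and -51.4 kcal/mol at ωB97M-V/def2-TZVP, a shift of -2.5 kcal/mol.

Among the 232 steps counted for this class, the median shift is -2.1 kcal/mol and eight of ten fall between -2.6 kcal/mol and -1.2 kcal/mol; this step is among those counted and lies inside that span.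

On a further step of the class, the reaction energy at ωB97M-V/def2-TZVP is estimated as the one at M06-2X/def2-TZVP less 2.1 kcal/mol; the margin is 0.9 kcal/mol (how far the span above reaches from its median); it is the shift's spread that the margin measures: how near either level comes to the true value is another matter.

For this step the rule yields -48.9 kcal/mol less 2.1 kcal/mol, that is -51.0 kcal/mol; the value computed at ωB97M-V/def2-TZVP is -51.4 kcal/mol; 0.4 kcal/mol apart, inside the margin.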